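What does the one new bond cost in the step `c1nc2c(c(c1)Oc1ccc(cc1)NC(=O)N(c1c(cc(c(C(F)(F)F)[c:5]1)Cl)OC)C[CH:8]=[CH2:6])[nH]c([nH]2)=O>>c1(Oc2ccc(NC(=O)N3C[C@H:8]([c:5]4c(C(F)(F)F)c(cc(c34)OC)Cl)[CH2:6])cc2)ccnc2c1[nH]c(=O)[nH]2`?

The drawing shows an attack of an aryl radical on an allyl group that makes a five-membered ring.

Before any number, a sceptic asks what the drawing itself settles. C5 is the ring carbon with the open valence. It carries no hydrogen and stands between the carbon bearing the trifluoromethyl group and the carbon bearing the nitrogen. That nitrogen holds a carbonyl group and the allyl group, whose inner carbon is C8 and whose terminal methylene carbon is C6. On the far side of the nitrogen-bearing carbon sits the carbon with the methoxy group. As drawn, C8-C5 forms and no bond breaks. C6-C8 becomes single, and the open valence stands on C6 in the product. The drawing gives no length and no energy, and those have to be asked for one at a time.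

What scale does the alkene bond offer? The optimised structures have a C6-C8 separation of 1.32 Å at the path's start and C6-C8 measuring 1.49 Å at the path's product end. What, then, does the saddle point look like: how far apart are C8 and C5, and how long is C6-C8? The computed structure there has C8-C5 measuring 2.29 Å at the saddle, beside C6-C8 measuring 1.35 Å at the transition state.

Only the energies remain open, and their terms need stating. Both energies and geometries were computed with a neural network potential, OrbMol v2. Here the measure is gas-phase electronic energy, from the path's first minimum. How high is the climb to that structure? The calculation returns a barrier that comes to 2.0 kcal/mol. And where does the step finish? The two sides stand apart by a -30.8 kcal/mol reaction energy from start to end of the path. The path started from one starting conformer. The potential approximates ωB97M-V/def2-TZVPD.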